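Which bonds have to be made and broken, named atom by atom, in `CO[C@:8]1(c2ccncc2)[CH:6]=[CH:3][C:2]1=O>>CO/[C:8](c1ccncc1)=[CH:6]\[CH:3]=[C:2]=O`? The step drawn here, read from left to right, is an electrocyclic ring opening of a cyclobutenone to a vinylketene. C2-C8 has to break, and it is the one bond that breaks; no two atoms that stand apart in the reactant become bonded. The new bonds on the product side are two double bonds: C2-C3 rises to a double bond and C6-C8 rises to a double bond, while C3-C6 drops to a single bond. The reactant is a four-membered carbon ring that holds a ketone and one ring double bond. C2 is its carbonyl carbon, bonded to C3 and C8. C3 and C6 each carry one hydrogen and share the ring double bond. C8 is a stereocentre, drawn with one configuration; it carries a methoxy group and a pyridine ring, attached through the carbon opposite the pyridine nitrogen. The product is an open chain. In it, C2 is the ketene carbon, with one double bond to oxygen and one to C3 and no further partner. C8 is the alkene carbon at the far end of the chain and is no longer a stereocentre.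

The geometries come from B3LYP-D3(BJ)/def2-SVP and stay the same at both levels; electronic energies in the gas phase are used throughout; by reaction energy is meant the difference between the minima at the two ends of the path. At B3LYP-D3(BJ)/def2-SVP this step's reaction energy is -14.7 kcal/mol; at ωB97M-V/def2-TZVP it is -9.1 kcal/mol: a shift of +5.6 kcal/mol. Within the class, over 127 counted steps, the median shift is +3.3 kcal/mol and eight of ten fall between +1.9 kcal/mol and +5.0 kcal/mol; this step, one of those counted, lies over that span. Given a further step of the class, add 3.3 kcal/mol to its reaction energy at B3LYP-D3(BJ)/def2-SVP to estimate the one at ωB97M-V/def2-TZVP, usually to within 1.7 kcal/mol (how far the span above reaches from its median); it is the shift's spread that the margin measures: how near either level comes to the true value is another matter. Applied to this step, the rule turns -14.7 kcal/mol into -11.4 kcal/mol (plus 3.3 kcal/mol); the calculation at ωB97M-V/def2-TZVP has -9.1 kcal/mol; 2.3 kcal/mol apart, outside the margin.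

How often such an estimate holds was counted on some computed cases of the class; for further cases it may hold less often.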